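What can be read off the drawn structures alone? Partner A is `[CH:3]#[N+:2][O-:6]`, which bears N2, C3 and O6, and partner B is `O=[N+]([O-])/[CH:8]=[CH:9]/C1CC1`, which bears C8 and C9. In `[CH:3]#[N+:2][O-:6]` the three heavy atoms stand in a row, with a hydrogen on C3, a formal positive charge on N2 and a formal negative charge on O6. In `O=[N+]([O-])/[CH:8]=[CH:9]/C1CC1` C8 bears the nitro group and C9 bears a cyclopropyl ring, and the two carbons are drawn with a double bond between them. The product `O=[N+]([O-])[C@@H:8]1[CH:3]=[N:2][O:6][C@H:9]1C1CC1` tells what has to happen. C3-C8 forms and O6-C9 forms, so a ring closes. C8-C9 drops to a single bond, and N2-C3 drops from a triple to a double bond.

What would somebody say who has only these drawings? The forecaster reasoned that the nitro group pulls electron density out of the alkene and so should speed up the addition. It thought that the unsubstituted three-atom partner should be especially reactive, and it expected the barrier to lie slightly above that of the opposite orientation. The forecaster mistook C3 for the nucleophilic end, which in a nitrile oxide such as partner A is the oxygen. It argued that the cyclopropyl group should delay the bond to C9, so that the carbon-carbon bond would be the more developed of the two. For the oxygen end the forecaster assumed a longer reach and a weaker contact, and the carbon-oxygen separation should then be the greater one.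

Where do the five reacting atoms stand at the saddle point? The optimised structure has 2.17 Å for C3-C8 and 2.31 Å for O6-C9 at the transition state. On the carbon-carbon contact, the forecast of 2.18 Å for C3-C8 was 0.01 Å too long, which counts as a hit. The forecast of 2.38 Å for O6-C9 was 0.07 Å too long, which counts as a hit.

A distance says nothing until its end point is known. The finished ring shows a C3-C8 distance of 1.50 Å at the product end of the path and an O6-C9 distance of 1.46 Å.

How far has each bond come? A convention is needed: by bond order is meant the Wiberg bond order in the IAO basis, by charge the IAO charge, at B3LYP-D3(BJ)/def2-SVP. With that settled, C3-C8 has covered 31% of the way to its product bond order at the transition state, and O6-C9 has covered 25% of the way to its product bond order. As to which of the two has the advantage, the blind forecast that C3-C8 would be further along than O6-C9 at the transition state has the numbers leaning in its favour: they put C3-C8 ahead, though not by enough on every measure for a firm call. For the place of this point along the path, the saddle point is early.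

What does it cost to reach this geometry? Before any energy, the terms: the level is ωB97M-V/def2-TZVP//B3LYP-D3(BJ)/def2-SVP in the gas phase and the energies are given in enthalpy, unless something else is named; a barrier is counted from the separated molecules. Bending the partners into shape is one part of the bill, and the electronic distortion energy of partner A at B3LYP-D3(BJ)/def2-SVP in the gas phase, 19.2 kcal/mol, is larger than that of partner B, 5.5 kcal/mol. Against this cost stands an electronic interaction energy of -15.0 kcal/mol between the two distorted partners at the transition state at B3LYP-D3(BJ)/def2-SVP in the gas phase.

How high is the climb itself? The calculation finds a barrier of 14.1 kcal/mol in enthalpy above the separated molecules at ωB97M-V/def2-TZVP//B3LYP-D3(BJ)/def2-SVP in the gas phase. Here the blind forecast of 10.5 kcal/mol for the barrier in enthalpy above the separated molecules at ωB97M-V/def2-TZVP//B3LYP-D3(BJ)/def2-SVP in the gas phase was 3.6 kcal/mol too low.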